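Take a look at the reaction as drawn: `C/[N+:3]([O-:4])=[CH:8]/c1cccs1.C/[CH:1]=[CH:2]\C=O>>C[N:3]1[O:4][C@@H:1](C)[C@@H:2](C=O)[C@H:8]1c1cccs1`. What sits on the reacting atoms? In the left-hand partner, N3 carries a methyl group and the negatively charged O4, and a double bond ties it to C8, which bears a thienyl ring. In the alkene, C1 carries a methyl group and C2 carries a formyl group. The step drawn here, read from left to right, is a 1,3-dipolar cycloaddition of a nitrone to an alkene. So which bonds change? Two bonds form, C8-C2 and O4-C1. C8-N3 drops to a single bond, and C2-C1 drops to a single bond. Count the ring of the product and you get five atoms. The path you are following runs through an exo transition state, with the formyl group s-trans to the reacting C2-C1 double bond.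

What could you say about the energy before any calculation? From these structures one would expect the methyl group on C1 to raise the barrier somewhat. The forecaster reasoned that conjugation with the thienyl ring stabilized the nitrone and vanished in the product, and that this should slightly raise the barrier. It argued that two pi bonds turning into two sigma bonds should make the step downhill in electronic energy. It expected the lost conjugation to moderate that energy. It also expected the cis placing of the methyl and formyl groups on adjacent ring carbons to moderate it.

Now for the height of the climb. What follows is electronic energy at ωB97M-V/def2-TZVP on geometries from B3LYP-D3(BJ)/def2-SVP in the gas phase wherever nothing else is named, with each barrier counted from the complex of the two partners. Here the calculation gives a barrier of 19.8 kcal/mol in electronic energy above the complex of the two partners at ωB97M-V/def2-TZVP//B3LYP-D3(BJ)/def2-SVP in the gas phase. The blind forecast of 18.0 kcal/mol for the barrier in electronic energy above the complex of the two partners at ωB97M-V/def2-TZVP//B3LYP-D3(BJ)/def2-SVP in the gas phase was 1.8 kcal/mol too low, which counts as a hit.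

Is that the barrier? Quote another kind of energy and the same saddle point carries another number. Zero-point energy is the vibrational energy that a molecule keeps even at absolute zero, and the bare electronic energy leaves it out. With that term in place you have a barrier of 20.3 kcal/mol in electronic energy with zero-point energy above the complex of the two partners at ωB97M-V/def2-TZVP//B3LYP-D3(BJ)/def2-SVP in the gas phase. Enthalpy comes next, and there you read a barrier of 19.1 kcal/mol in enthalpy above the complex of the two partners at ωB97M-V/def2-TZVP//B3LYP-D3(BJ)/def2-SVP in the gas phase. Now the free energy: the calculation arrives at a barrier of 23.4 kcal/mol in free energy (harmonic, 1 atm) above the complex of the two partners at ωB97M-V/def2-TZVP//B3LYP-D3(BJ)/def2-SVP in the gas phase. Give the low modes their own treatment and you reach a barrier of 22.1 kcal/mol in free energy (low modes after Grimme, 1 atm) above the complex of the two partners at ωB97M-V/def2-TZVP//B3LYP-D3(BJ)/def2-SVP in the gas phase. The standard state comes at the end of this walk, with a barrier of 23.4 kcal/mol in free energy (harmonic, 1 M) above the complex of the two partners at ωB97M-V/def2-TZVP//B3LYP-D3(BJ)/def2-SVP in the gas phase and a barrier of 22.1 kcal/mol in free energy (low modes after Grimme, 1 M) above the complex of the two partners at ωB97M-V/def2-TZVP//B3LYP-D3(BJ)/def2-SVP in the gas phase.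

Now keep the geometries and change the method. On the geometries optimised at B3LYP-D3(BJ)/def2-SVP, the saddle point's and those of the minima on both sides, the barrier in electronic energy above the complex of the two partners in the gas phase comes to 18.7 kcal/mol at B3LYP-D3(BJ)/def2-SVP, 18.3 kcal/mol at B3LYP-D3(BJ)/6-31G(d), 20.9 kcal/mol at M06-2X/def2-TZVP and 19.8 kcal/mol at ωB97M-V/def2-TZVP. How does each method sit beside the one that built the geometries? Set against B3LYP-D3(BJ)/def2-SVP, B3LYP-D3(BJ)/6-31G(d)//B3LYP-D3(BJ)/def2-SVP moves the barrier, counted from the complex of the two partners, by 0.4 kcal/mol, which counts as about the same, both in electronic energy in the gas phase. In the second comparison, set against B3LYP-D3(BJ)/def2-SVP, M06-2X/def2-TZVP//B3LYP-D3(BJ)/def2-SVP raises the barrier, counted from the complex of the two partners, by 2.2 kcal/mol, both in electronic energy in the gas phase.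

What does a continuum around the molecules do to the barrier? Going from the gas phase to a conductor-like polarizable continuum model of acetonitrile at B3LYP-D3(BJ)/def2-SVP, in electronic energy, moves the barrier, counted from the complex of the two partners, by 0.3 kcal/mol, which counts as about the same. The second model of that solvent comes next: going from the gas phase to the SMD (solvation model based on density) continuum model of acetonitrile at B3LYP-D3(BJ)/def2-SVP, in electronic energy, moves the barrier, counted from the complex of the two partners, by 0.2 kcal/mol, which counts as about the same. Turn to the other solvent: going from the gas phase to a conductor-like polarizable continuum model of toluene at B3LYP-D3(BJ)/def2-SVP, in electronic energy, moves the barrier, counted from the complex of the two partners, by 0.2 kcal/mol, which counts as about the same, and going from the gas phase to the SMD (solvation model based on density) continuum model of toluene at B3LYP-D3(BJ)/def2-SVP, in electronic energy, moves the barrier, counted from the complex of the two partners, by 0.4 kcal/mol, which counts as about the same.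

Where does the step lead? The path ends on a reaction energy in electronic energy between the minima at the two ends of the path at B3LYP-D3(BJ)/def2-SVP in the gas phase that comes to -6.2 kcal/mol. The step also has a reaction energy in electronic energy between the minima at the two ends of the path at ωB97M-V/def2-TZVP//B3LYP-D3(BJ)/def2-SVP in the gas phase that comes to -16.0 kcal/mol. The blind forecast of -26.0 kcal/mol for the reaction energy in electronic energy between the minima at the two ends of the path at ωB97M-V/def2-TZVP//B3LYP-D3(BJ)/def2-SVP in the gas phase was 10.0 kcal/mol too low.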